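Start with the groups next to the metal, in this step: `C=C1CCC[C@]2(C)CC[C@@]([OH:1])(C(C)C)[C:3](=[O:6])[C@@H]12.[IrH+:7]1<-2<-3<-4<-5(<-[c]6(C)[c]2(C)[c]5(C)[c]4(C)[c-]63C)<-[NH2:8]CC[N:4]1S(C)(=O)=O>>C=C1CCC[C@]2(C)CC[C@@]([OH:1])(C(C)C)[C@@H:3]([OH:6])[C@@H]12.[Ir+:7]1<-2<-3<-4<-5([NH:8]CC[N:4]1S(=O)(=O)C)<-[c-]1([c]2([c]3(C)[c]4(C)[c]51C)C)C`. In the starting complex Ir7 holds pentamethylcyclopentadienyl and a mesylated ethylenediamine. Ir7 also carries the hydride H7, N8 carries H8, and the ketone C3-O6 sits on a fused carbon ring system, beside the tertiary alcohol that holds H1. As drawn, the step is a transfer of two hydrogens, one from iridium and one from nitrogen, to a carbonyl group. In the drawing C3-H7 and O6-H8 form, and Ir7-H7 and N8-H8 break. The source of both geometries and energies is a neural network potential, OrbMol v2. The whole is neutral, as the charges drawn on the metal and on its ring cancel. Just this step of the cycle was computed. At the start and at the end the two molecules form one complex.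

The forecaster saw the drawing, the kind of step, the method and a note on the starting form, but no number. The forecaster read the methylated ring as a strong donor that left the hydride on Ir7 rich and mobile. It took the sulfonyl group on N4 to pull density from the chelate, acidifying the proton on N8 and later helping the unsaturated amido form. That pair looked well matched, so it pictured a concerted, asynchronous, outer-sphere step, with H7 moving to C3 first and H8 still largely on N8 in the transition structure. The forecaster judged the ketone a poor partner, an unconjugated dialkyl carbonyl flanked by a fully substituted carbon and a ring-fusion methine, and reasoned that this hindered the approach of the methylated ring and pushed both the barrier and the saddle point up the path. On the overall energy, it weighed the new carbon-hydrogen and oxygen-hydrogen bonds against the lost hydride, a strained amido centre and crowding at C3, with some recovery from the product alcohol hydrogen bonding to N8, and it settled on a step near thermoneutral, a touch uphill.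

Energies next. OrbMol v2 was fitted to ωB97M-V/def2-TZVPD; a small network taught at that level on similar steps corrected the electronic energies. Electronic energies include no zero-point energy, and a hydrogen moves in this step. Counting starts at the first minimum, with gas-phase electronic energy. The step has to climb a 22.7 kcal/mol barrier. The start is one located arrangement of the partners, in one conformer, which need not be the lowest. On the barrier the forecaster named 11.5 kcal/mol, which is 11.2 kcal/mol too low. The end lies 8.0 kcal/mol above the start; the guess for the end minus the start, 1.5 kcal/mol, turned out 6.5 kcal/mol too low.

On to the geometry, hydride first. At the saddle point the hydride lies nearer to carbon than to the metal but still bridges both, and the proton is on the move. Ir7-H7 runs from 1.59 Å in the first minimum to 2.02 Å at the saddle; for Ir7-H7 at the saddle the forecast stood at 1.73 Å, 0.29 Å too short. At the transition state C3-H7 is 1.21 Å, in the second minimum 1.10 Å; the guess for C3-H7 at the saddle point, 1.50 Å, proved 0.29 Å too long. Then the proton. In the first minimum N8-H8 is 1.02 Å, at the saddle point 1.16 Å. The saddle-point length of O6-H8 is left out, as the method fixes it less well. O6-H8 is 0.98 Å in the second minimum. The carbonyl gets its own line in my notes. O6-C3 is 1.33 Å in the transition structure, against 1.21 Å in the first minimum and 1.42 Å in the second minimum. Both chelate arms are worth writing down too. Ir7-N8 moves from 2.14 Å in the first minimum to 2.09 Å in the transition state and to 1.99 Å in the second minimum, and Ir7-N4 runs from 2.17 Å in the first minimum to 2.07 Å in the transition structure and to 2.01 Å in the second minimum. Two angles finish the picture of the moving hydrogens. At the saddle point the angle Ir7-H7-C3 comes to 156°, and at the transition state the angle N8-H8-O6 comes to 168°. And what happens to the alcohol hydrogen H1 along the way? At the transition state the distance H1···N4 comes to 3.6 Å; it is 2.1 Å in the first minimum and 4.4 Å in the second minimum.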